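The forecaster could see the drawn structures, the list of bonds that change, the method and the medium; it saw no geometry, no energy and no bond order from the calculation. The reaction as drawn is `C=[C:2](/[N:4]=[CH:3]\N)[CH:1](C)[CH3:9]>>C[CH:1]=[CH2:9].C=[C:2]=[N:4][CH2:3]N`. The reactant `C=[C:2](/[N:4]=[CH:3]\N)[CH:1](C)[CH3:9]` carries an isopropyl group on C2, and C2 is also bonded to N4, which is drawn with a double bond to C3. C3 bears an amino group. One methyl carbon of the isopropyl group is C9, and H9 is one of its hydrogens. Between the reactant and the products, C3-H9 forms, C9-H9 breaks and C1-C2 breaks. C1-C9 rises to a double bond, C2-N4 rises to a double bond, and C3-N4 drops to a single bond. The products are propene, `[CH2:9]=[CH:1]C`, and `C=[C:2]=[N:4][CH2:3]N`, in which C2 stands between two double bonds. The reacting atoms C3, N4, C2, C1, C9 and H9 form a ring of six atoms at the transition state.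

The forecaster reasoned that the amino group on C3 would make that carbon a poorer receiver of the incoming hydrogen. It reasoned, on the other side, that the cumulated product should be stabilised by the nitrogen lone pair, and that the methyl group on C1 would help the developing alkene slightly. The forecaster judged a fragmentation of this kind to be costly in itself, because a carbon-carbon single bond would be given up and only pi bonds would be won in return. The forecaster concluded that the barrier should be high without being extreme. For the geometry, the forecaster expected C1-C2 to be strongly stretched at the transition state. It thought that H9 would be shared about evenly between C9 and C3, with C9-H9 lengthened accordingly. The forecaster argued that an advanced cleavage of the carbon-carbon bond and an evenly shared hydrogen should make a central transition state.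

The energies are electronic energies at B3LYP-D3/TZVP in the gas phase, each side as the set optimised it, each molecule on its own: the energies and the saddle point come from the RGD1 data set, which assigned the saddle point to this reaction with a trained classifier and reports no path followed from it at a DFT level. Ours are the bond orders (Wiberg, IAO basis) and the IAO charges, at B3LYP-D3(BJ)/def2-SVP on the set's geometries.

The geometry of the six-membered ring comes before the energies, and the hydrogen is the place to begin. The optimised saddle point has C9-H9 measuring 1.44 Å at the transition state. On this breaking bond to hydrogen, the forecast of 1.38 Å for C9-H9 is 0.06 Å shorter than the calculated value and counts as a hit. The other side of H9 is the new bond to C3, and here C9-H9 at the transition state, 1.44 Å, is longer than C3-H9, 1.29 Å. The heavy-atom bond of the ring is next: the calculation finds C1-C2 measuring 2.19 Å at the transition state. For that distance, the forecast of 2.12 Å for C1-C2 is 0.07 Å shorter than the calculated value and counts as a hit.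

The bond orders describe the same picture in another measure. The two breaking bonds can be set side by side: the bond order of C9-H9 at the transition state, 0.39, and that of C1-C2, 0.38, are about the same. The forming bond appears as C3-H9 with a bond order of 0.52 at the transition state. The three bonds of the ring that only change their order are C1-C9 with a bond order of 1.46, C2-N4 with a bond order of 1.67 and C3-N4 with a bond order of 1.22. Each bond order can be set against its values in the reactant and in the products. On how far each has come: C3-H9 has made 56% of its change in bond order at the transition state, and C9-H9 has made 60% of its change in bond order. For the carbon-carbon bond, C1-C2 has made 61% of its change in bond order. In the comparison of these shares, at the transition state, C3-H9, C9-H9 and C1-C2 are about equally far along. As an average, the three forming and breaking bonds have made 59% of their change in bond order on average at the transition state. The blind forecast that the transition state would be central holds: the saddle point is central.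

The energies remain. The two products, set against the reactant, give a reaction energy that comes to 42.1 kcal/mol. The back reaction, in which propene and the cumulated product combine, has a reverse barrier above the separate products that comes to 29.3 kcal/mol. In the forward direction the computed saddle point stands for a 71.4 kcal/mol barrier above the reactant. With regard to this height, the blind forecast of 44.0 kcal/mol for the barrier lies 27.4 kcal/mol under the calculated value.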